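In `COC(=O)[C:3]1=[CH:5][C@@H:7]2[C@@H](OC)[C@H](C)[C@H:8]1[O:4][C:6]2=O>>COC(=O)[C:3]1=[CH:8][C@@H](C)[C@H](OC)[CH:7]=[CH:5]1.O=[C:6]=[O:4]`, the drawing puts an ester group on C3, which is doubly bonded to C5, a carbon bearing a methoxy group next to C7, and a carbon bearing a methyl group next to C8. The step drawn here, read from left to right, is a retro-Diels-Alder loss of carbon dioxide from the bicyclic adduct of a 2-pyrone and an alkene. The left-hand structure, `COC(=O)[C:3]1=[CH:5][C@H:7]2[C:6](=O)[O:4][C@@H:8]1[C@@H](C)[C@@H]2OC`, is a bicyclic lactone: a six-membered carbocycle whose opposite carbons are spanned by a bridge of one ring oxygen and one carbonyl carbon. C7 and C8 are the bridgeheads, and each carries one hydrogen. C7 is bonded to the carbonyl carbon C6, and C8 is bonded to the ring oxygen O4; C6 and O4 are bonded to each other. C5 carries one hydrogen, and C3 carries none. The right-hand side holds two molecules. One is carbon dioxide, `O=[C:6]=[O:4]`, made up of C6, O4 and the carbonyl oxygen of the lactone. The other, `COC(=O)[C:3]1=[CH:8][C@@H](C)[C@H](OC)[CH:7]=[CH:5]1`, is a cyclohexadiene, with the carbons bearing the methoxy and methyl groups adjacent in the saturated part of its ring. Two bonds are gone on the product side: C7-C6 breaks and C8-O4 breaks. Every bond of the product side joins atoms that are already bonded on the left. O4-C6 rises to a double bond. C7-C5 rises to a double bond, and C3-C8 rises to a double bond. C5-C3 drops to a single bond. The comparison is of electronic energies in the gas phase; both levels are run on one set of geometries, from B3LYP-D3(BJ)/def2-SVP; reaction energies are differences between the separate, relaxed molecules of the two sides. For this step the calculation gives a reaction energy of -7.4 kcal/mol at B3LYP/def2-SVP and of -0.4 kcal/mol at B3LYP-D3(BJ)/def2-SVP: a shift of +7.0 kcal/mol. In this class, with 384 steps counted, shifts run from +5.5 kcal/mol to +7.2 kcal/mol in eight cases of ten, with a median of +6.2 kcal/mol; among those counted, this step lies inside that span. As to a further step of the class, add 6.2 kcal/mol to its reaction energy at B3LYP/def2-SVP to estimate the one at B3LYP-D3(BJ)/def2-SVP, give or take 1.0 kcal/mol, as far as that span reaches from the median; it is the shift's spread that the margin measures: how near either level comes to the true value is another matter. On this step: -7.4 kcal/mol plus 6.2 kcal/mol gives -1.2 kcal/mol; at B3LYP-D3(BJ)/def2-SVP the calculation gives -0.4 kcal/mol, a gap of 0.8 kcal/mol, inside the margin.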